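`[H]/N=[C:1](\N)[CH2:3][N:4](C)[CH2:6]O`

Two bonds have to break and one has to form: C3-C1 breaks, C6-H6 breaks, and C1-H6 forms. In the reactant `[H]/N=[C:1](\N)[CH2:3][N:4](C)[CH2:6]O` the amidine carbon C1 is attached to the methylene carbon C3, which is bonded to the amine nitrogen N4. N4 also carries a methyl group and the carbon C6, and C6 bears a hydroxyl group and the hydrogen H6. The atoms C1, C3, N4, C6 and H6 thus lie in sequence along the chain, and at the saddle point the reacting atoms form a ring of five. H6 passes from C6 to C1 while C1 is released from C3. The molecule ends as two fragments. One is `[H]/N=[CH:1]\N`, in which C1 now holds the former H6. The other is `C[N+:4]([CH-:6]O)=[CH2:3]`, drawn with a positive formal charge on N4, a negative formal charge on C6 and a double bond between N4 and C3.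

The saddle point and the minima on both sides of it were optimised at B3LYP-D3(BJ)/def2-SVP, and every other level enters as a single point on those structures. How high is the barrier of this fragmentation, and how does the number move when the level changes? On the convention for the energies, what follows is electronic energy at B3LYP-D3(BJ)/def2-SVP in the gas phase wherever nothing else is named, with each barrier counted from the minimum at the reactant end of the path.

According to the calculation, with the saddle point and the minima on both sides kept as optimised at B3LYP-D3(BJ)/def2-SVP, the barrier in electronic energy above the minimum at the reactant end of the path in the gas phase comes to 70.1 kcal/mol at B3LYP/def2-SVP, 76.9 kcal/mol at ωB97M-V/def2-TZVP and 69.5 kcal/mol at B3LYP-D3(BJ)/def2-SVP.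

The reaction energies belong to the same set of structures. At the level of the geometries the calculation gives a reaction energy of 49.6 kcal/mol in electronic energy between the minima at the two ends of the path at B3LYP-D3(BJ)/def2-SVP in the gas phase. The same functional taken by itself yields a reaction energy of 47.7 kcal/mol in electronic energy between the minima at the two ends of the path at B3LYP/def2-SVP//B3LYP-D3(BJ)/def2-SVP in the gas phase. The third level gives a reaction energy of 55.1 kcal/mol in electronic energy between the minima at the two ends of the path at ωB97M-V/def2-TZVP//B3LYP-D3(BJ)/def2-SVP in the gas phase.

Next come the shifts of the barrier against the level of the geometries. For the dispersion term the calculation finds that at B3LYP-D3(BJ)/def2-SVP, in electronic energy, the D3(BJ) dispersion term moves the barrier, counted from the minimum at the reactant end of the path, by 0.5 kcal/mol, which counts as about the same. For the other functional and basis set, going from B3LYP-D3(BJ)/def2-SVP to ωB97M-V/def2-TZVP//B3LYP-D3(BJ)/def2-SVP, in electronic energy in the gas phase, raises the barrier, counted from the minimum at the reactant end of the path, by 7.3 kcal/mol.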